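Which of the new bonds closes first when these two ketenes meet, and how high is the barrier on the way?

Let us start with what the drawing tells us, and only then ask what happens. Here is the reaction with its labelled atoms: `C[CH:7]=[C:6]=O.FC(F)(F)C=[C:2]=[O:8]>>C[C@@H:7]1[C:6](=O)[O:8]/[C:2]1=C\C(F)(F)F`. In the left partner, C7 carries a methyl group and one hydrogen. It is double-bonded to C6, the central carbon of that ketene, and C6 is double-bonded to an oxygen. In the right partner, C2 is the central carbon, double-bonded to O8 on one side. On its other side it is double-bonded to a carbon that carries one hydrogen and the trifluoromethyl group. So the trifluoromethyl group stands next to C2, and the methyl group stands directly on C7.

The step drawn here, read from left to right, is a [2+2] cycloaddition of two ketenes to a 4-alkylidene beta-lactone (the diketene type).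

Now compare the two sides of the drawing. The product has a four-membered ring. Going round it, you meet C7, C6, O8 and C2. Two bonds form, C7-C2 and C6-O8, while C7-C6 drops to a single bond and C2-O8 drops to a single bond. C6 keeps its own oxygen as a carbonyl group, and C2 keeps its double bond to the carbon with the trifluoromethyl group, now outside the ring.

A forecaster saw these structures with no numbers in hand, and its reasoning is worth following. The forecaster reasoned that C7 would be the nucleophilic end, with the methyl group adding electron density there. It reasoned that the trifluoromethyl group would make C2 an unusually good acceptor. The forecaster thought that O8 would become a good nucleophile only once C7 had attacked C2. The forecaster concluded that C7-C2 would change before C6-O8. The forecaster expected a path in two stages. The forecaster argued that such a well-matched pair should face a lower wall than two unactivated ketenes. The forecaster reasoned that the leading bond would be only partly made at the saddle and the second bond still unformed. It judged that the transition state would therefore be central.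

Now we can walk along the path itself. For every height on the way, barriers are counted from the complex of the two partners; unless something else is named they are given in electronic energy, in the gas phase, at B3LYP-D3(BJ)/def2-SVP. For the bonds, by bond order is meant the Wiberg bond order in the IAO basis, by charge the IAO charge.

On the climb, the atoms to watch are the two pairs that must join, and at 26% of the stretch of the path in which the bonds change the electronic energy at B3LYP-D3(BJ)/def2-SVP in the gas phase is 13.1 kcal/mol above the complex of the two partners, with C7-C2 at 2.04 Å (bond order 0.32), C6-O8 at 2.65 Å (0.05).

Where does the transition state lie? The transition state comes at 46% of the stretch of the path in which the bonds change. The top of the path is a 17.6 kcal/mol barrier in electronic energy above the complex of the two partners at B3LYP-D3(BJ)/def2-SVP in the gas phase. Beside it stands a 16.8 kcal/mol barrier in electronic energy above the complex of the two partners at ωB97M-V/def2-TZVP//B3LYP-D3(BJ)/def2-SVP in the gas phase. On the height of the wall, the blind forecast of 15.0 kcal/mol for the barrier in electronic energy above the complex of the two partners at B3LYP-D3(BJ)/def2-SVP in the gas phase was 2.6 kcal/mol too low. The blind forecast that the transition state would be central does not hold: judged by how far the bond changes have come, the transition state is early.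

Do the two new bonds change together, or one after the other? C7-C2 reaches half of its change at 37% of the stretch of the path in which the bonds change, and C6-O8 reaches half of its change at 71% of that stretch. At the transition state, C7-C2 is further along than C6-O8. As for the sequence, the blind forecast that C7-C2 would change before C6-O8 along the path holds: along the path C7-C2 changes before C6-O8.

And what shape does the path have as a whole? The forecast that the path would run in two stages does not hold: the path runs in one stage.

Now look once more at the same two pairs of atoms, this time on the far side of the saddle: at 100% of the stretch of the path in which the bonds change the electronic energy at B3LYP-D3(BJ)/def2-SVP in the gas phase is 11.4 kcal/mol below the complex of the two partners, with C7-C2 at 1.51 Å (bond order 0.97), C6-O8 at 1.46 Å (0.88). At 100% of that stretch the path is not yet at its end: the energy there lies 14.3 kcal/mol above the minimum at the product end of the path. The step as a whole has a reaction energy in electronic energy between the minima at the two ends of the path at B3LYP-D3(BJ)/def2-SVP in the gas phase that comes to -25.7 kcal/mol.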